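How far along its path does the saddle point of this step lie, and how does that stand among steps of its kind?

Start from the drawing: `C=CC[N+:2](=[CH2:1])[O-:3].C[Se][CH:8]=[CH2:7]>>C=CC[N:2]1[CH2:1][C@H:8]([Se]C)[CH2:7][O:3]1`.

Take the left-hand molecule. N2 carries a positive formal charge, and O3, bonded to it, carries a negative one. N2 is joined by a double bond to C1, and C1 is a bare methylene end, with two hydrogens and no substituent. The third group on N2 is an allyl group, whose own carbon-carbon double bond carries no label and is drawn unchanged on the right. O3 has no other group on it. Now the right-hand molecule. C8 and C7 are its two doubly bonded carbons. C8 bears one hydrogen and a selenium atom, and that selenium carries a methyl group. C7 is a bare methylene end.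

The step drawn here, read from left to right, is a 1,3-dipolar cycloaddition of a nitrone to an alkene.

Now go through the bonds. Two bonds form, each between one atom of either molecule. C1-C8 forms between the methylene end on N2 and the carbon that bears selenium. O3-C7 forms between the oxygen and the methylene end of the alkene. C1-N2 drops to a single bond, and C8-C7 drops to a single bond. Walk around the product: N2, C1, C8, C7, O3, and back to N2. That is a ring of five atoms. Neither formal charge remains on the right, where N2 is a neutral ring nitrogen that keeps its allyl group and O3 is a ring oxygen bonded to N2 and C7. The selenium atom with its methyl group stays on C8, which in the product holds hydrogen, selenium, C1 and C7 and is drawn with a defined configuration. At the saddle point, the reacting atoms C1, N2, O3, C7 and C8 form a ring of five atoms, and the shape of the transition state is endo.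

Energies are electronic, at B3LYP-D3(BJ)/def2-SVP in the gas phase, counted from the complex of the two partners; how far a bond has come means the share made of its change in Wiberg bond order between the path's two ends. The barrier comes to 10.9 kcal/mol, the reaction energy to -25.5 kcal/mol. The saddle point in numbers: C1-C8 2.18 Å (bond order 0.39) and O3-C7 2.08 Å (bond order 0.38). On the mean the two forming bonds have come 39% of their way at the saddle point; the 415 steps of its class computed alike show a median of 39%, eight of ten between 30% and 42%: this step lies inside that span. Halved at the median of their reaction energies, -20.9 kcal/mol, these steps show a median of 37% at the saddle points of the more downhill half and of 41% in the other half: in this class the bonds have come less far at the saddle points of the more downhill steps; this step is of the more downhill half. Three classes, computed alike and ordered by their median reaction energies, each with that median and, behind it, the median of how far the bonds have come at its saddle points: a 1,3-dipolar cycloaddition of a nitrile oxide to an alkene, 1,461 steps: -34.6 kcal/mol, 26%; this step's class, 415 steps: -20.9 kcal/mol, 39%; an azide-tetrazole ring closure, 382 steps: +0.9 kcal/mol, 36%. A next step of this step's class has 9 points to allow for around the class's median: eight of ten or more of its steps keep within that; less far the more downhill that next step is. At the more reliable ωB97M-V/def2-TZVP the median reaction energy for the 1,3-dipolar cycloaddition of a nitrile oxide to an alkene would be about -45 kcal/mol in place of -34.6 kcal/mol. At ωB97M-V/def2-TZVP the median reaction energy for the azide-tetrazole ring closure would be about -5 kcal/mol in place of +0.9 kcal/mol, so over half of the steps counted for it are downhill, not uphill.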